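Let us begin with what we have on the board: `C[Si](C)(C)[N:8]=[N+:2]=[N-:3].C/[CH:9]=[CH:6]\[N+](=O)[O-]>>C[Si](C)(C)[N:8]1[N:2]=[N:3][C@H:6]([N+](=O)[O-])[C@@H:9]1C` and `COc1ccc([N:8]=[N+:2]=[N-:3])cc1.C/[CH:9]=[CH:6]\[N+](=O)[O-]>>COc1ccc([N:8]2[N:2]=[N:3][C@H:6]([N+](=O)[O-])[C@@H:9]2C)cc1`. The two drawings differ at one place, the group on N8, which is trimethylsilyl in one and 4-methoxyphenyl in the other. The partner is `C/[CH:9]=[CH:6]\[N+](=O)[O-]` in both, with a methyl group on C9 and a nitro group on C6. Two bonds form, N8-C9 and N3-C6, and C9-C6 and N8-N2 each drop to a single bond. The product holds a ring of five atoms. So our one change sits directly on an atom that takes on a new bond, and N3, the other nitrogen that bonds, stands at the opposite end of the chain.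

Three questions go up on the board. What does swapping this group do to the barrier? How far has each new bond come at the transition state? And what charge sits on the two nitrogens that bond?

We fix our terms before any energy: the level is ωB97M-V/def2-TZVP//B3LYP-D3(BJ)/def2-SVP in the gas phase, the energies are given in electronic energy and a barrier is counted from the separated molecules, unless something else is named. Now the barrier: from the trimethylsilyl member to the 4-methoxyphenyl member the barrier in electronic energy above the separated molecules at ωB97M-V/def2-TZVP//B3LYP-D3(BJ)/def2-SVP in the gas phase goes down by 3.9 kcal/mol, from 19.9 kcal/mol to 16.0 kcal/mol.

We turn to the transition state of each member, where the reacting atoms form a ring of five atoms. By bond order is meant the Wiberg bond order in the IAO basis, by charge the IAO charge, at B3LYP-D3(BJ)/def2-SVP. We take up N8-C9 now, the new bond on the very atom that carries the group. How far has it come? N8-C9 stands at 44% of its change in bond order at the transition state of the trimethylsilyl member, and N8-C9 stands at 39% of its change in bond order at the transition state of the 4-methoxyphenyl member. Then comes the other new bond, N3-C6, at the opposite end of the chain. How do the two new bonds stand against each other in the 4-methoxyphenyl member? At the transition state of the 4-methoxyphenyl member, N8-C9 and N3-C6 are about equally far along. Across the pair, the two members are about the same in the share of its change in bond order that N3-C6 has made, the charge on C9 and the charge on C6, all at the transition state.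

Now the two nitrogens that take on the new bonds. Beginning with the atom that bears the group, the charge on N8 at the transition state of the trimethylsilyl member, -0.42 e, is more negative than that at the transition state of the 4-methoxyphenyl member, -0.18 e. At the other end of the chain, the charge on N3 at the transition state of the trimethylsilyl member, -0.16 e, is more negative than that at the transition state of the 4-methoxyphenyl member, -0.13 e.

Where on the path do we stand at these saddle points? The transition state is early in both members. And where does the step end? The reaction energy in electronic energy between the separate, relaxed molecules of the two sides at ωB97M-V/def2-TZVP//B3LYP-D3(BJ)/def2-SVP in the gas phase for the 4-methoxyphenyl member, -28.9 kcal/mol, is lower than that for the trimethylsilyl member, -24.0 kcal/mol.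

A second pair of barriers goes on the board: the barrier in electronic energy above the separated molecules at B3LYP-D3(BJ)/def2-SVP in the gas phase for the trimethylsilyl member, 14.6 kcal/mol, is higher than that for the 4-methoxyphenyl member, 11.1 kcal/mol.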